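How far can the median barrier of a class of reactions stand in for the barrier of one of its members? The question is taken up here for one case, and the structures come before the numbers.

The reactant `C=[C:3](/[CH:4]=[CH:1]\C)[NH2:2]` is an open chain. Nitrogen N2 is bonded to C3, C3 is bonded to C4, and C4 is drawn with a double bond to C1, which carries the terminal methyl group. In the product `C=[C:3]1[CH-:4][C@@H:1](C)[NH2+:2]1` nitrogen N2 is also bonded to C1, so a four-membered ring of N2, C3, C4 and C1 has closed. As drawn, N2 keeps both of its hydrogen atoms and takes a positive formal charge, while C4 takes a negative one. The one new bond is N2-C1, which forms. C4-C1 drops to a single bond. At the saddle point the reacting atoms form a ring of four atoms. What does this reaction have in common with the others against which it is set?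

What makes these reactions one class: N2-C1 forms, and C4-C1 and C3-C4 change their bond order; one reactant molecule; the RGD1 data set, computed anew at B3LYP-D3(BJ)/def2-SVP. Nothing else is shared by rule. The numbers of the class are counted over 33 of the reactions of this class from the RGD1 data set that we have computed anew, drawn by lot, each with a path of our own that joins its two ends.

An energy scale is needed next, and the convention is this: unless something else is named, an energy here is an electronic energy at ωB97M-V/def2-TZVP on geometries from B3LYP-D3(BJ)/def2-SVP in the gas phase, and a barrier is counted from the minimum at the reactant end of the path. Over the reactions counted, the calculations yield a median barrier of the class of 62.9 kcal/mol in electronic energy above the minimum at the reactant end of the path. Toward the upper end of the distribution stands a 90th-percentile barrier of the class of 87.7 kcal/mol. The median is not this reaction's barrier.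

How did the card's forecast do for the present ring closure? In this case the class card's estimate of 62.7 kcal/mol for the barrier in electronic energy above the minimum at the reactant end of the path at ωB97M-V/def2-TZVP//B3LYP-D3(BJ)/def2-SVP in the gas phase, made without this reaction, came out 6.7 kcal/mol too low. How reliable is the procedure over the whole sample? Repeating it across the sample leaves a mean absolute error of 12.5 kcal/mol for the card's own estimate of the barrier in electronic energy (the median of the other members), each member left out in turn. As a count, for 9% of the members the left-out estimate lies within two kcal/mol of the calculated barrier.

The reaction's own calculated energies can now be set down. The path through the four-atom ring has a barrier of 69.4 kcal/mol in electronic energy above the minimum at the reactant end of the path at ωB97M-V/def2-TZVP//B3LYP-D3(BJ)/def2-SVP in the gas phase. The product with its two formal charges is reached with a reaction energy of 58.1 kcal/mol in electronic energy between the minima at the two ends of the path at ωB97M-V/def2-TZVP//B3LYP-D3(BJ)/def2-SVP in the gas phase. As for the place of the transition state on the path, the saddle point is late.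

There remains the geometry of the forming bond. How long is N2-C1 where the energy reaches its maximum? The sample shows a median N2-C1 length of 1.84 Å at the transition states of the class, bracketed by a 10th-percentile N2-C1 length of 1.74 Å and a 90th-percentile N2-C1 length of 1.94 Å. For the present reaction, the class card's estimate of 1.85 Å for N2-C1 at the transition state, made without this reaction, came out 0.02 Å too long. The optimised saddle point itself has an N2-C1 distance of 1.83 Å at the transition state.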